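Shown `CN=[C:4]=[N:7]C.N#Cc1cccc([C:9](=[O:5])[OH:6])c1>>C/N=[C:4](/[NH:7]C)[O:5][C:9](c1cccc(C#N)c1)=[O:6]`, the forecaster reasoned that the acid would use its carbonyl oxygen O5 for the attack on C4 and its hydroxyl oxygen O6 for handing H6 to N7. The step drawn here, read from left to right, is an addition of a carboxylic acid to a carbodiimide over a ring of six, giving the O-acylisourea. Partner A is `CN=[C:4]=[N:7]C`, which bears C4 and N7, and partner B is `N#Cc1cccc([C:9](=[O:5])[OH:6])c1`, which bears H6, O5, O6 and C9. The drawing shows a cyano group on the benzene ring, meta to the acid group, and a methyl group on each nitrogen of partner A.

What can be said about the climb from this alone? The forecaster judged that a ring of six would ease the climb. It reasoned that the cyano group would make H6 more acidic and would lower the barrier somewhat, though it should leave O5 slightly less nucleophilic. The forecaster assumed that the small methyl groups would leave the way to C4 open. O5 should attack the electrophilic C4 readily once the proton began to shift.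

What about the shape of the saddle point? The forecaster reasoned that the hydrogen would be the most mobile participant, so the proton transfer should run somewhat ahead of the carbon-oxygen bond formation. The forming C4-O5 bond should still be long at that point, and N7-H6 should already be short. The step should release energy, and the forecaster concluded that the transition state would stand in the middle of the path.

Each of these claims now needs a number, and a number needs terms. A height needs fixed terms above all: unless something else is named, an energy here is an electronic energy at ωB97M-V/def2-TZVP on geometries from B3LYP-D3(BJ)/def2-SVP in the gas phase, and a barrier is counted from the separated molecules. What separates the two ends of the step? The calculation finds a -18.5 kcal/mol reaction energy in electronic energy between the separate, relaxed molecules of the two sides at ωB97M-V/def2-TZVP//B3LYP-D3(BJ)/def2-SVP in the gas phase. Is there anything to stop at on the way? The path has a single stage. How high is the saddle point, and how much does the answer hang on the method? The barrier in electronic energy above the separated molecules in the gas phase, always with the saddle point and the minima on both sides as optimised at B3LYP-D3(BJ)/def2-SVP, comes to 3.7 kcal/mol at B3LYP/6-31G(d), 4.5 kcal/mol at M06-2X/6-311+G(d,p), 2.6 kcal/mol at M06-2X/6-31G(d) and 3.8 kcal/mol at ωB97M-V/def2-TZVP. The blind forecast of 17.0 kcal/mol for the barrier in electronic energy above the separated molecules at ωB97M-V/def2-TZVP//B3LYP-D3(BJ)/def2-SVP in the gas phase was 13.2 kcal/mol too high.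

Now the geometry of that saddle point. Which atoms have moved? The hydrogen is the place to look. For the bond it leaves, the reactant end has O6-H6 at 1.01 Å at the reactant end of the path, and the transition state has O6-H6 at 1.42 Å at the transition state. What does N7 show? The product end has N7-H6 at 1.02 Å at the product end of the path, and the transition state has N7-H6 at 1.12 Å at the transition state. The forecast of 1.35 Å for N7-H6 was 0.23 Å too long. That leaves the carbon-oxygen bond that must form between the partners. Here the product end has C4-O5 at 1.42 Å at the product end of the path, and the transition state has C4-O5 at 2.13 Å at the transition state. The forecast of 1.85 Å for C4-O5 was 0.28 Å too short.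

Which of the two partners pays for reaching this geometry? The electronic distortion energy of partner A at B3LYP-D3(BJ)/def2-SVP in the gas phase, 14.1 kcal/mol, is smaller than that of partner B, 50.4 kcal/mol. What comes back in return? Set against that cost stands an electronic interaction energy of -66.2 kcal/mol between the two distorted partners at the transition state at B3LYP-D3(BJ)/def2-SVP in the gas phase.

A second measure has to be defined for the electrons: the bond orders are of Wiberg's kind, in the IAO basis and the charges are IAO charges, at B3LYP-D3(BJ)/def2-SVP. Which way has charge moved by the transition state? Partner A has given up 0.29 e of charge at the transition state, and partner B has taken up 0.29 e of charge at the transition state. And the frontier orbitals of the two partners? The gap from the HOMO of partner A to the LUMO of partner B at B3LYP-D3(BJ)/def2-SVP, 4.5 eV, is smaller than the gap from the HOMO of partner B to the LUMO of partner A at B3LYP-D3(BJ)/def2-SVP, 8.6 eV.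

How far has each bond come? The optimised structure has N7-H6 with a bond order of 0.61 at the transition state, O6-H6 with a bond order of 0.26 and C4-O5 with a bond order of 0.21. A raw bond order needs a yardstick, the end each bond is heading for. N7-H6 has covered 65% of the way to its product bond order, and O6-H6 has covered 67% of the way to its product bond order. C4-O5 has covered 23% of the way to its product bond order. In what sequence do they move? Along the path O6-H6 and N7-H6 change together, and along the path C4-O5 lags behind N7-H6. And the transition state as a whole? On average the three forming and breaking bonds stand at 52% of their change in bond order at the transition state. The blind forecast that the transition state would be central holds: the transition state is central.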